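`C[CH:6]=[CH2:2].N[CH:1](O)[OH:9]`

Six atoms carry the whole change, and at the saddle point they close a ring: C1, H1, C6, C2, H9 and O9. The partners are the alkene `C[CH:6]=[CH2:2]` and the aminated diol `N[CH:1](O)[OH:9]`. In the diol, C1 bears an amino group, two hydroxyl groups and the hydrogen H1; one of the hydroxyl oxygens is O9, which holds H9. In the alkene, C6 bears the methyl group and C2 is the methylene end.

The drawn structures fix what has to happen. H1-C1 breaks and C6-H1 forms, so one hydrogen passes from carbon to carbon. H9-O9 breaks and C2-H9 forms, so the other hydrogen passes from oxygen to carbon. C1-O9 rises to a double bond, and C6-C2 drops to a single bond. The products are `NC(=O)O` and `CCC`: the alkene has taken up two hydrogen atoms, and the diol has given both away within one step.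

The saddle point and the minima on both sides were optimised at B3LYP-D3(BJ)/def2-SVP in the gas phase; every other level enters as a single point on those structures. Two questions are open. How high is the barrier at the level of the geometries, and what do the other levels make of it? As a convention, barriers are counted from the separated molecules; unless something else is named they are given in electronic energy, in the gas phase, at B3LYP-D3(BJ)/def2-SVP.

For the climb to the six-membered ring, the calculation gives a barrier of 25.3 kcal/mol in electronic energy above the separated molecules at B3LYP-D3(BJ)/def2-SVP in the gas phase. With the same hybrid taken bare of its correction term, the calculation gives a barrier of 30.0 kcal/mol in electronic energy above the separated molecules at B3LYP/def2-SVP//B3LYP-D3(BJ)/def2-SVP in the gas phase. The third level changes both its parts, and the calculation gives a barrier of 36.1 kcal/mol in electronic energy above the separated molecules at M06-2X/def2-TZVP//B3LYP-D3(BJ)/def2-SVP in the gas phase.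

The reaction energy is a separate matter. What separates the two sides of the equation? At the level of the geometries the calculation finds a -44.1 kcal/mol reaction energy in electronic energy between the separate, relaxed molecules of the two sides at B3LYP-D3(BJ)/def2-SVP in the gas phase. The second level yields a -44.1 kcal/mol reaction energy in electronic energy between the separate, relaxed molecules of the two sides at B3LYP/def2-SVP//B3LYP-D3(BJ)/def2-SVP in the gas phase. The third yields a -38.5 kcal/mol reaction energy in electronic energy between the separate, relaxed molecules of the two sides at M06-2X/def2-TZVP//B3LYP-D3(BJ)/def2-SVP in the gas phase.

There remain the shifts of the barrier against the level of the geometries, taken in the same order. According to the calculation, going from B3LYP-D3(BJ)/def2-SVP to B3LYP/def2-SVP//B3LYP-D3(BJ)/def2-SVP, in electronic energy in the gas phase, raises the barrier, counted from the separated molecules, by 4.7 kcal/mol. For the other level, going from B3LYP-D3(BJ)/def2-SVP to M06-2X/def2-TZVP//B3LYP-D3(BJ)/def2-SVP, in electronic energy in the gas phase, raises the barrier, counted from the separated molecules, by 10.8 kcal/mol.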